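Read off the drawn structures, the reactant `C/[CH:5]=[CH:6]\[C:8](C)(C)[O:1]O` carries its hydroperoxy group on C8, a carbon that also bears two methyl groups and is bonded to the alkene carbon C6. The other alkene carbon, C5, bears one methyl group and one hydrogen. In the product `C[CH:5]([O:1]O)[CH:6]=[C:8](C)C` the same oxygen, O1, sits on C5, and the double bond lies between C6 and C8. Two bonds to oxygen are therefore at stake: C5-O1 forms and C8-O1 breaks. In the carbon chain, C6-C5 drops to a single bond and C8-C6 rises to a double bond. The oxygen-oxygen bond and the hydrogen on the outer oxygen are drawn alike on both sides. The four reacting atoms, O1, C5, C6 and C8, close a ring of four at the saddle point.

What would one expect of such a shift from the structures alone? The forecaster reasoned that a single atom moving over three carbons could make poor use of cyclic overlap, so that the transition state should be polarised, with negative charge expected on O1 and positive charge on the allyl fragment. The forecaster argued that the two methyl groups on C8 and the neighbouring double bond would stabilise a cationic centre there, so that stretching C8-O1 should be cheap. It reasoned that C5, with its single methyl group, would offer the new bond a weaker pull, so that C5-O1 was expected to be the longer contact and the one with the smaller share of its change. The forecaster thought that charge separation with only methyl groups to support it should be costly, and it expected the barrier to reflect that cost.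

The geometry of the saddle point comes first. In the calculation, C5-O1 at the transition state, 2.20 Å, is shorter than C8-O1, 2.27 Å. The forecaster's guess that C5-O1 would be the longer contact therefore does not hold. On the forming bond: the blind forecast of 2.25 Å for C5-O1 at the transition state is 0.05 Å longer than the calculated value and counts as a hit. On the breaking bond: the forecast of 2.12 Å for C8-O1 is 0.15 Å shorter than the calculated value and counts as a hit.

Distances alone do not tell how much bonding remains, and for that a definition is needed: the charges are IAO charges and the bond orders are of Wiberg's kind, in the IAO basis, at B3LYP-D3(BJ)/def2-SVP on the data set's geometries. The calculation gives a C5-O1 bond order of 0.35 at the transition state and a C8-O1 bond order of 0.32. Set against what each bond has to change between the two sides, C5-O1 has made 38% of its change in bond order, and C8-O1 has made 68% of its change in bond order. On the two bonds to oxygen: the blind forecast that C8-O1 would be further along than C5-O1 at the transition state holds: at the transition state, C8-O1 is further along than C5-O1. The carbon chain shows a C6-C5 bond order of 1.46 at the transition state and a C8-C6 bond order of 1.42. As to where the charge sits, the calculation gives a charge of -0.38 e on O1 and a charge of 0.16 e on C8, beside a charge of 0.00 e on C5. On the position of the saddle point between the two sides, the two forming and breaking bonds have made 53% of their change in bond order on average, and this is a central transition state.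

How high does this arrangement lie? A convention must be fixed for the energies: barriers are counted from the reactant as the data set optimised it on its own; unless something else is named they are given in electronic energy, in the gas phase, at B3LYP-D3/TZVP. The saddle point and the energies, at B3LYP-D3/TZVP, come from the RGD1 data set, which assigned the saddle point to this reaction with a trained classifier and reports no path followed from it at a DFT level; ours, on the data set's geometries, are the bond orders and charges, at B3LYP-D3(BJ)/def2-SVP. What is shown, then, is a saddle point with its assignment as just described. For the forward direction the calculation gives a barrier of 48.3 kcal/mol in electronic energy at B3LYP-D3/TZVP in the gas phase (above the reactant as the data set optimised it on its own). On this quantity: the blind forecast of 38.0 kcal/mol for the barrier in electronic energy at B3LYP-D3/TZVP in the gas phase (above the reactant as the data set optimised it on its own) lies 10.3 kcal/mol under the calculated value. For the two sides, the calculation gives a reaction energy of -1.5 kcal/mol in electronic energy at B3LYP-D3/TZVP in the gas phase (between the molecules of the two sides, each as the data set optimised it on its own). For the way back it gives a reverse barrier of 49.7 kcal/mol in electronic energy at B3LYP-D3/TZVP in the gas phase (above the product as the data set optimised it on its own).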